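Which bonds have to be made and broken in `C[C:5]1(C)[O:3][CH:2]=[C:1]1c1c(F)c(F)c(F)c(F)c1F>>C[C:5](C)=[C:1](c1c(F)c(F)c(F)c(F)c1F)[CH:2]=[O:3]`? O3-C5 breaks, and it is the one bond drawn as broken. No new pair of atoms is joined: the other changes lie in the order of bonds between atoms that are already neighbours.

The step drawn here, read from left to right, is a four-electron ring opening of a 2H-oxete.

What is the reactant? `C[C:5]1(C)[O:3][CH:2]=[C:1]1c1c(F)c(F)c(F)c(F)c1F` holds a ring of four atoms. Within it, O3 is bonded to C2 and to C5, C2 is double-bonded to C1, and C1 is single-bonded to C5.

What sits on those atoms? C5 carries two methyl groups. C1 carries a pentafluorophenyl group, with a fluorine on each of the five carbons of that benzene ring that are free of the bond to C1. C2 carries one hydrogen, and O3 carries nothing beyond its two ring bonds.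

What does the product look like? In `C[C:5](C)=[C:1]([CH:2]=[O:3])c1c(F)c(F)c(F)c(F)c1F` the four atoms form an open chain, in the order O3, C2, C1, C5. O3-C2 rises to a double bond, and C2 is the carbon of an aldehyde group. C2-C1 drops to a single bond. C1-C5 rises to a double bond.

No structure was relaxed in a solvent model: each such model acts on the gas-phase geometries as they are; one level serves throughout, B3LYP-D3(BJ)/def2-SVP, and the energies are electronic; each barrier stands above the reactant at its lowest located minimum.

For this step the calculation gives a barrier of 23.9 kcal/mol in the gas phase and of 22.7 kcal/mol in a conductor-like polarizable continuum model of toluene; that makes a shift of -1.2 kcal/mol.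

With 318 steps of this class counted, the barrier shifts by a median of -0.9 kcal/mol, in eight of ten steps by -1.3 kcal/mol to -0.4 kcal/mol; this step belongs to those counted and lies within that span.

For a further step that belongs to this class, its barrier in the gas phase less 0.9 kcal/mol stands for the one in the conductor-like model of toluene; the margin that goes with the estimate is 0.5 kcal/mol, the farthest that the span runs from its median; the margin is as wide as the shift scatters in the class and says nothing of a model's accuracy; the margin of this class is larger than half of its median shift (0.5 kcal/mol against 0.9 kcal/mol): in eight of ten counted steps the barrier shifts the same way, by -1.3 kcal/mol at one end and -0.4 kcal/mol at the other.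

This step's barrier by the rule is 23.9 kcal/mol less 0.9 kcal/mol, which is 23.0 kcal/mol; computed in the conductor-like model of toluene, the barrier is 22.7 kcal/mol; the two lie 0.3 kcal/mol apart, inside the margin; the barrier in the gas phase, left as it is, lies 1.2 kcal/mol from the value computed in the conductor-like model of toluene.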